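`CC[c:5]1[cH:4]cc[c:8]([O:1][CH2:10][CH:6]=[CH2:7])[cH:2]1`

Question: for the shift of the allyl group from O1 to C2 in `[CH2:7]=[CH:6][CH2:10][O:1][c:8]1cc[cH:4][c:5](CC)[cH:2]1`, which numbers can all be quoted as the barrier of the boat saddle point?

Start with the drawn structures. The reactant is a benzene ring that carries an allyloxy group on C8 and an ethyl group on C5. C2 is the ring carbon between these two positions, and it bears a hydrogen. The allyl chain runs from O1 through C10 and C6 to the terminal methylene C7. In the step, written `CC[c:5]1[cH:4]cc[c:8]([O:1][CH2:10][CH:6]=[CH2:7])[cH:2]1>>CC[C:5]1=[CH:4]C=C[C:8](=[O:1])[C@@H:2]1[CH2:7][CH:6]=[CH2:10]`, O1-C10 breaks and C2-C7 forms. C8-O1 rises to a double bond, and C10-C6 rises to a double bond, while C6-C7 drops to a single bond. The product `[CH2:10]=[CH:6][CH2:7][C@H:2]1[C:8](=[O:1])C=C[CH:4]=[C:5]1CC` is a cyclohexadienone with a new stereocentre at C2, next to the carbon that holds the ethyl group. At the saddle point, six of the labelled atoms form a ring, in a boat shape.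

The forecaster reasoned that the ethyl group would do little electronically to the barrier. It thought that the ethyl neighbour would get in the way of the approaching allyl end. The boat arrangement was expected to suffer from eclipsing and from repulsion between C6 and the ring, so the forecaster judged that the barrier should exceed that of the staggered alternative. For the reaction energy, the forecaster argued that the gain of a carbonyl bond and a carbon-carbon bond would about cancel the loss of the ring's conjugation, and it expected the dienone to end somewhat below the ether.

Now the convention: barriers are counted from the reactant at its lowest located minimum; unless something else is named they are given in electronic energy, in the gas phase, at ωB97M-V/def2-TZVP//B3LYP-D3(BJ)/def2-SVP. For this saddle point the calculation finds a 43.9 kcal/mol barrier in electronic energy above the reactant at its lowest located minimum at ωB97M-V/def2-TZVP//B3LYP-D3(BJ)/def2-SVP in the gas phase. The blind forecast of 38.0 kcal/mol for the barrier in electronic energy above the reactant at its lowest located minimum at ωB97M-V/def2-TZVP//B3LYP-D3(BJ)/def2-SVP in the gas phase lies 5.9 kcal/mol under the calculated value. The energy change across the step comes out as a 7.9 kcal/mol reaction energy in electronic energy between the separate, relaxed molecules of the two sides at ωB97M-V/def2-TZVP//B3LYP-D3(BJ)/def2-SVP in the gas phase. On that quantity, the blind forecast of -3.0 kcal/mol for the reaction energy in electronic energy between the separate, relaxed molecules of the two sides at ωB97M-V/def2-TZVP//B3LYP-D3(BJ)/def2-SVP in the gas phase lies 10.9 kcal/mol under the calculated value.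

The same saddle point is then quoted in the other kinds of energy. Zero-point energy is the vibrational energy that a molecule keeps even in its lowest vibrational state. With it included, the computed value is a 42.2 kcal/mol barrier in electronic energy with zero-point energy above the reactant at its lowest located minimum at ωB97M-V/def2-TZVP//B3LYP-D3(BJ)/def2-SVP in the gas phase. The thermal terms lead to a 41.9 kcal/mol barrier in enthalpy above the reactant at its lowest located minimum at ωB97M-V/def2-TZVP//B3LYP-D3(BJ)/def2-SVP in the gas phase. With the harmonic treatment of all modes one obtains a 43.4 kcal/mol barrier in free energy (harmonic, 1 atm) above the reactant at its lowest located minimum at ωB97M-V/def2-TZVP//B3LYP-D3(BJ)/def2-SVP in the gas phase. As for the step from the bare energy, going from electronic energy to free energy (harmonic, 1 atm) at B3LYP-D3(BJ)/def2-SVP in the gas phase moves the barrier, counted from the reactant at its lowest located minimum, by 0.4 kcal/mol, which counts as about the same. Treating the low modes differently yields a 42.8 kcal/mol barrier in free energy (low modes after Grimme, 1 atm) above the reactant at its lowest located minimum at ωB97M-V/def2-TZVP//B3LYP-D3(BJ)/def2-SVP in the gas phase. At the other standard state the answer is a 42.8 kcal/mol barrier in free energy (low modes after Grimme, 1 M) above the reactant at its lowest located minimum at ωB97M-V/def2-TZVP//B3LYP-D3(BJ)/def2-SVP in the gas phase.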